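`COC(=O)[C:3](C#N)=[N+:4]=[N-:9].CCC[C:5]#[N:8]`

The ring in which the bonds change holds five atoms, C3, N4, N9, N8 and C5, and the reaction as drawn is `COC(=O)[C:3](C#N)=[N+:4]=[N-:9].CCC[C:5]#[N:8]>>CCC[C:5]1=[N:8][N:9]=[N:4][C@@:3]1(C#N)C(=O)OC`. As drawn, from left to right, this step is a 1,3-dipolar cycloaddition of a diazo compound to a cyano group. Partner A is `COC(=O)[C:3](C#N)=[N+:4]=[N-:9]`, which bears C3, N4 and N9, and partner B is `CCC[C:5]#[N:8]`, which bears C5 and N8. Two bonds form: C3-C5 and N9-N8. In the product, C3-N4 drops to a single bond, and the triple bond C5-N8 is drawn as a double bond. N4-N9 is drawn double on both sides. C3 carries the ester group and the cyano group, and C5 carries a propyl chain. Partner A has a formal positive charge on N4 and a formal negative charge on N9, whereas the product is drawn with neutral atoms throughout. How long are the two new bonds at the saddle point, how far has each come, and what becomes of the bonds that the partners bring with them?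

The charges are IAO charges and the bond orders are of Wiberg's kind, in the IAO basis, at B3LYP-D3(BJ)/def2-SVP. The optimised saddle point has a single imaginary frequency of 494i cm-1 and lengths of 1.98 Å for C3-C5 and 2.04 Å for N9-N8 at the transition state. The minimum beyond it has a C3-C5 distance of 1.52 Å at the product end of the path and an N9-N8 distance of 1.44 Å. The bond order of C3-C5 at the transition state, 0.45, and that of N9-N8, 0.42, are about the same. In terms of progress, C3-C5 stands at 48% of its change in bond order at the transition state, and N9-N8 stands at 40% of its change in bond order. The structure has a synchronicity of 0.91 at the transition state. The bonds inherited from the partners stand at a C3-N4 bond order of 1.07 at the transition state, a C5-N8 bond order of 2.38 and an N4-N9 bond order of 2.32. Placed on the path, the saddle point is central, and along the path the bonds change in one stage.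

Which partner gives up electrons on the way to this point? Partner A has given up 0.04 e of charge at the transition state, and partner B has taken up 0.04 e of charge at the transition state.

The next questions concern energy. Unless the sentence names something else, read every energy as free energy (harmonic, 1 atm) at M06-2X/def2-TZVP on geometries from B3LYP-D3(BJ)/def2-SVP in the gas phase and every barrier as measured from the complex of the two partners. What does it cost to bend each partner into its shape at the saddle point? The electronic distortion energy of partner A at B3LYP-D3(BJ)/def2-SVP in the gas phase, 34.0 kcal/mol, is larger than that of partner B, 14.1 kcal/mol. The two distorted partners meet with an electronic interaction energy of -22.5 kcal/mol between the two distorted partners at the transition state at B3LYP-D3(BJ)/def2-SVP in the gas phase. How high is the barrier? The calculation arrives at a barrier of 42.9 kcal/mol above the complex of the two partners, in free energy (harmonic, 1 atm) at M06-2X/def2-TZVP//B3LYP-D3(BJ)/def2-SVP in the gas phase. Where does the step end? The path finishes with a reaction energy that comes to 19.2 kcal/mol between the minima at the two ends of the path, in free energy (harmonic, 1 atm) at M06-2X/def2-TZVP//B3LYP-D3(BJ)/def2-SVP in the gas phase.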